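Read the groups on the reacting atoms straight off the drawing: `COc1ccc([C:5]([S:4][CH2:8][CH:3]=[CH2:9])=[CH2:2])cc1>>COc1ccc([C:5](=[S:4])[CH2:2][CH2:9][CH:3]=[CH2:8])cc1`. C5 carries the para-methoxyphenyl ring and S4, and its double bond goes to C2, an unsubstituted methylene end. S4 carries the allyl chain: C8 sits on sulfur, then comes C3, and C9 is the methylene end of that chain. As drawn, C2-C9 forms and S4-C8 breaks. C5-S4 rises to a double bond and C2-C5 drops to a single bond. C8-C3 rises to a double bond and C3-C9 drops to a single bond. At the transition state the reacting atoms form a ring of six atoms, in a chair shape. The step drawn here, read from left to right, is a Claisen-type [3,3]-sigmatropic rearrangement of an allyl vinyl or allyl aryl ether, sulfide or amine.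

The forecaster reasoned that the sulfur-carbon bond to C8 would be long and weak. It expected that bond to cost less to break than its oxygen counterpart. The forecaster thought the methoxy-bearing ring should ease any charge or radical character building at C5. It concluded that these features should keep the barrier down. For the energy balance, a weak carbon-sulfur pi bond would count against the product. The forecaster judged that the strong new carbon-carbon single bond and conjugation with the aryl ring would help, and that the step would still run downhill.

Now the climb itself. Here the level is ωB97M-V/def2-TZVP//B3LYP-D3(BJ)/def2-SVP in the gas phase, energies are told in electronic energy and a barrier is measured from the reactant at its lowest located minimum, save where something else is named. The calculation gives a 25.8 kcal/mol barrier above the reactant at its lowest located minimum, in electronic energy at ωB97M-V/def2-TZVP//B3LYP-D3(BJ)/def2-SVP in the gas phase. The blind forecast of 24.0 kcal/mol for the barrier in electronic energy above the reactant at its lowest located minimum at ωB97M-V/def2-TZVP//B3LYP-D3(BJ)/def2-SVP in the gas phase proved 1.8 kcal/mol too low, which counts as a hit.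

Level after level on the same structures (the saddle point and the minima on both sides, from B3LYP-D3(BJ)/def2-SVP), the barrier in electronic energy above the reactant at its lowest located minimum in the gas phase reads 18.9 kcal/mol at B3LYP-D3(BJ)/def2-SVP, 20.6 kcal/mol at B3LYP-D3(BJ)/def2-TZVP, 23.0 kcal/mol at M06-2X/6-311+G(d,p) and 25.8 kcal/mol at ωB97M-V/def2-TZVP. The yardstick for comparison is the level that produced the geometries. Set against B3LYP-D3(BJ)/def2-SVP, B3LYP-D3(BJ)/def2-TZVP//B3LYP-D3(BJ)/def2-SVP raises the barrier, counted from the reactant at its lowest located minimum, by 1.7 kcal/mol; both barriers are in electronic energy in the gas phase. A second comparison uses the same yardstick. Set against B3LYP-D3(BJ)/def2-SVP, M06-2X/6-311+G(d,p)//B3LYP-D3(BJ)/def2-SVP raises the barrier, counted from the reactant at its lowest located minimum, by 4.1 kcal/mol; both barriers are in electronic energy in the gas phase.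

That leaves the destination of the step. The path ends on a reaction energy that comes to -6.6 kcal/mol between the minima at the two ends of the path, in electronic energy at B3LYP-D3(BJ)/def2-SVP in the gas phase. The same path shows a reaction energy that comes to -3.6 kcal/mol between the minima at the two ends of the path, in electronic energy at ωB97M-V/def2-TZVP//B3LYP-D3(BJ)/def2-SVP in the gas phase. The two species show a reaction energy that comes to -3.6 kcal/mol between the reactant and the product, each at its lowest located minimum, in electronic energy at ωB97M-V/def2-TZVP//B3LYP-D3(BJ)/def2-SVP in the gas phase. The blind forecast of -4.0 kcal/mol for the reaction energy in electronic energy between the reactant and the product, each at its lowest located minimum at ωB97M-V/def2-TZVP//B3LYP-D3(BJ)/def2-SVP in the gas phase proved 0.4 kcal/mol too low, which counts as a hit.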